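The forecaster could see the structures of the substrate and the cyclohexyl radical, the bonds that change, the level and the medium. It could see no number of the calculation. The reaction as drawn is `c1(s[c:7]([CH:4]=[CH2:1])c(n1CCCN1CCN(c2ccc(C)cc2)CC1)C)=O.C1C[CH:5]CCC1>>N1(CCN(CCCn2c(C)[c:7]([CH:4][CH2:1][CH:5]3CCCCC3)sc2=O)CC1)c1ccc(C)cc1`.

The drawing shows an addition of a carbon radical to the methylene end of a vinyl arene.

What do the drawings themselves say? The substrate carries a vinyl group on ring carbon C7, with C4 bonded to the ring and C1 as the methylene end. The same ring holds a sulfur atom, a carbonyl group and a methyl group, and its nitrogen carries a propyl chain that ends in a piperazine with a tolyl group. The cyclohexyl radical has its radical centre on C5. C1-C5 forms, and C1-C4 becomes single. In the product C4 bears the radical centre, and C7 remains its ring neighbour.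

How high should the barrier be? The forecaster reasoned that the radical left on C4 should be stabilised by delocalisation into the ring, much like a benzylic radical. It expected a clearly exothermic step. The forecaster judged the cyclohexyl radical to be fairly nucleophilic and expected attack at the open terminal C1. It reasoned that the conjugating ring should lower the barrier relative to a simple alkene. It also reasoned that the tighter transition state should cost some low-mode entropy and some dispersion contact, which would add to the electronic barrier in free energy.

How long should the forming bond be at the transition state? The forecaster reasoned that an exothermic addition with a low barrier should have an early transition state. It expected the forming C1-C5 bond to be long there.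

OrbMol v2 (a neural network potential) produced the coordinates and energies.

Energies are gas-phase free energy (1 atm, 298 K, low modes after Grimme), measured from the complex of the two partners.

What does the climb come to? This addition carries an 8.5 kcal/mol barrier. The blind forecast of 8.0 kcal/mol for the barrier proved 0.5 kcal/mol too low. For the step as a whole the calculation returns a -25.8 kcal/mol reaction energy from start to end of the path. The start is one located arrangement of the partners, in one conformer, which need not be the lowest.

What do the bonds look like? Three pictures describe the carbon-carbon bond of the vinyl group: C1-C4 at 1.33 Å in the path's first minimum, C1-C4 at 1.36 Å in the transition structure and C1-C4 at 1.49 Å at the product end. The bond from the vinyl group into the ring shows C4-C7 at 1.45 Å at the reactant end of the path, C4-C7 at 1.44 Å at the saddle point and C4-C7 at 1.38 Å at the path's product end.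

The new bond comes next, with C1-C5 measuring 1.54 Å at the path's end and C1-C5 at 2.36 Å in the transition structure. The guess of 2.31 Å for C1-C5 turned out 0.05 Å too short. The potential approximates ωB97M-V/def2-TZVPD.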